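The imine `[H]/[N:5]=[CH:6]\C` has a methyl group and a hydrogen on the carbon C6, and a single hydrogen on N5, the nitrogen joined to C6 by a double bond. In the second molecule, `C=[C:7](C)[CH:8](N)[NH2:2]`, the carbon C8 bears a hydrogen, an unlabelled amino group, the amino group of N2 and the alkene carbon C7. C7 in turn carries a methyl group and is joined by its double bond to a methylene end. H2 is one of the two hydrogens on N2.

The step as drawn is `[H]/[N:5]=[CH:6]\C.C=[C:7](C)[CH:8](N)[NH2:2]>>[H]/[N:2]=[CH:8]\N.C=[C:7](C)[CH:6](C)[NH2:5]`. Read from left to right, it asks for two new bonds and two broken ones. C7-C6 forms and C8-C7 breaks, so the group built on C7 passes from C8 to C6. H2-N5 forms and N2-H2 breaks, so H2 moves from N2 to N5. C8-N2 rises to a double bond and C6-N5 drops to a single bond. The unlabelled amino group stays on C8 and the methyl group stays on C6. The reacting atoms C6, N5, H2, N2, C8 and C7 form a ring of six atoms at the transition state.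

From these structures alone a forecaster would start with the carbon-carbon bond that must break. The forecaster reasoned that this cost should make the barrier larger than that of an ordinary ene reaction. It expected the new nitrogen-carbon double bond and the second amino group on C8 to moderate the barrier. The forecaster pictured C7 attacking C6 as the opening event. It expected C7-C6 to change before N2-H2, since a proton transfer between two nitrogens should be easy and should come once N5 gains lone-pair character. The forecaster expected a central transition state. It reasoned that the carbon-carbon change and the hydrogen transfer would be out of step. It concluded that the path would run in two stages, with the carbon-carbon change first and the hydrogen shift completing in the descent.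

Two conventions come first. For all that comes below, energies are given in electronic energy at B3LYP-D3(BJ)/def2-SVP in the gas phase, unless something else is named, and a barrier is counted from the complex of the two partners. Likewise, bond orders are Wiberg bond orders in the IAO basis and charges are IAO charges.

Where does the transition state lie, and what do the four bonds to C7 and H2 look like there? The transition state comes at 52% of the stretch of the path in which the bonds change. The thing to look at in the molecule is the six-atom ring, with its two carbon-carbon contacts and its two contacts to H2. At 52% of the stretch of the path in which the bonds change the electronic energy at B3LYP-D3(BJ)/def2-SVP in the gas phase is 53.2 kcal/mol above the complex of the two partners, with C7-C6 at 2.24 Å (bond order 0.35), H2-N5 at 1.52 Å (0.27), C8-C7 at 2.37 Å (0.24), N2-H2 at 1.11 Å (0.64). The blind forecast that the transition state would be central holds: judged by how far the bond changes have come, the transition state is central.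

This saddle point stands for a 53.2 kcal/mol barrier in electronic energy above the complex of the two partners at B3LYP-D3(BJ)/def2-SVP in the gas phase. Beside it comes a 63.5 kcal/mol barrier in electronic energy above the complex of the two partners at ωB97M-V/def2-TZVP//B3LYP-D3(BJ)/def2-SVP in the gas phase. On the height of the climb: the blind forecast of 33.0 kcal/mol for the barrier in electronic energy above the complex of the two partners at B3LYP-D3(BJ)/def2-SVP in the gas phase came out 20.2 kcal/mol too low.

Do the bonds change together or one after the other? Along the path C7-C6 lags behind C8-C7. On the hydrogen side, along the path C8-C7 changes before N2-H2, and along the path H2-N5 lags behind C8-C7. The transfer of H2 has its own answer: along the path N2-H2 and H2-N5 change together. In numbers, C8-C7 is half changed at 38% of the stretch of the path in which the bonds change, while C7-C6 is half changed at 59% of that stretch. The forecaster's picture of C7 attacking C6 as the opening event does not hold: the breaking of C8-C7 leads. For the hydrogen, N2-H2 is half changed at 59% of that stretch, while H2-N5 is half changed at 60% of that stretch. Turning to the sequence, the blind forecast that C7-C6 would change before N2-H2 along the path stays open: the calculation does not settle it. The forecast that the path would run in two stages does not hold: the path has a single stage.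

The next place to look is close to the end of the stretch in which the bonds change, at the same four bonds and at the energy. At 98% of the stretch of the path in which the bonds change the electronic energy at B3LYP-D3(BJ)/def2-SVP in the gas phase is 7.3 kcal/mol above the complex of the two partners, with C7-C6 at 1.70 Å (bond order 0.90), H2-N5 at 1.03 Å (0.82), C8-C7 at 2.70 Å (0.02), N2-H2 at 1.79 Å (0.10). The point at 98% of that stretch is not the path's end: its energy stands 22.9 kcal/mol above the minimum at the product end of the path. The calculation gives a -15.6 kcal/mol reaction energy in electronic energy between the minima at the two ends of the path at B3LYP-D3(BJ)/def2-SVP in the gas phase.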